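`C=C/[CH:8]=[N+:7](/C)[O-:3].C1COC([C:5]#[N:9])O1>>C=C[C@@H:8]1[N:7](C)[O:3][C:5](C2OCCO2)=[N:9]1`

`C/[CH:8]=[N+:7](/C)[O-:3].C1COC([C:5]#[N:9])O1>>C[C@H:8]1[N:7](C)[O:3][C:5](C2OCCO2)=[N:9]1`

The two reactions shown share their class: either one, taken from left to right as drawn, is a 1,3-dipolar cycloaddition of a nitrone to a cyano group.

Vinyl against methyl on C8: that is the single change between the two structures. The vinyl member carries a vinyl group on C8, and the methyl member carries a methyl group there. On the left-hand side of each reaction stand two molecules. One is the nitrone, with C8 double-bonded to N7, a methyl group on N7, a positive formal charge on N7 and a negative formal charge on O3. The other is a dioxolane ring bearing the cyano group, with C5 triple-bonded to N9. On the right-hand side stands one neutral molecule, whose new five-membered ring runs through C8, N7, O3, C5 and N9, with the dioxolane ring attached at C5. The new bonds are C8-N9 and O3-C5. C8-N7 drops to a single bond, and N9-C5 drops to a double bond. The changed group sits directly on C8, an atom whose bonds change, on both sides: at the double-bonded nitrone carbon on the left-hand side, and at the ring carbon bonded to N7 and N9 on the right-hand side.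

Reaction energies are ranked with their signs, the more negative being the lower, and not ranked at 1.0 kcal/mol or less apart; the four numbers rest on the structures optimised in the gas phase; a reaction energy is, for both members, the difference between the separate, relaxed molecules of the two sides, left-hand side subtracted from right-hand side; the level B3LYP-D3(BJ)/def2-SVP and electronic energy are common to the four reaction energies.

In the gas phase the vinyl member shows a reaction energy of -22.5 kcal/mol, the methyl member one of -29.6 kcal/mol: the methyl member is lower in reaction energy by 7.1 kcal/mol.

The vinyl member's reaction energy in a conductor-like polarizable continuum model of toluene amounts to -18.9 kcal/mol, the methyl member's to -26.1 kcal/mol: a difference of 7.2 kcal/mol, and the methyl member lies lower.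

On paper, the methyl member's reaction forwards and the vinyl member's backwards add up to an exchange, whose energy is the methyl member's reaction energy less the vinyl member's.

The step from the gas phase to the conductor-like model of toluene changes the reaction energy of the vinyl member by +3.6 kcal/mol and that of the methyl member by +3.5 kcal/mol; the difference was -7.1 kcal/mol and becomes -7.2 kcal/mol: a change of 0.1 kcal/mol.

In this class, where 48 pairs of 43 reactions are counted, this change of medium shifts a reaction energy by 2.7 kcal/mol and the difference within a pair by 0.4 kcal/mol, median sizes; in eight pairs out of ten the difference changes by at most 1.5 kcal/mol; 27 pairs can be ranked in the gas phase, and in the conductor-like model of toluene the ranking is unchanged in 25, reversed in none and lost, as too close, in 2; this pair was itself counted.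

Given a further pair from this class, the difference in the gas phase serves as the estimate in the conductor-like model of toluene, to within 1.5 kcal/mol eight times out of ten; of the 27 ranked pairs the ranking survives in 25; for a single reaction energy the median shift is 2.7 kcal/mol, two times the difference's 0.4 kcal/mol or more; the counts compare one setting with the other and give no verdict on the continuum model.

For this pair the rule is off by 0.1 kcal/mol, a miss within the 1.5 kcal/mol that covers eight pairs in ten; in the gas phase as in the conductor-like model of toluene, the lower reaction energy belongs to the methyl member.

How often such an estimate holds was counted on some computed cases of the class; for further cases it may hold less often.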